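Let us start with the bonds on the board, `CC(=O)/[CH:6]=[N+:2](/C)[O-:1].C[C:7](C=O)=[CH2:9]>>CC(=O)[C@@H:6]1[N:2](C)[O:1][CH2:9][C@@:7]1(C)C=O`: C6-C7 forms, O1-C9 forms, C6-N2 drops to a single bond and C7-C9 drops to a single bond. As drawn, from left to right, this step is a 1,3-dipolar cycloaddition of a nitrone to an alkene. Reading around the product, we pass C6, N2, O1, C9 and C7 and come back to C6, a ring of five atoms as drawn. C6 carries the acetyl group, C7 carries a methyl and the formyl group, and N2 carries a methyl. The saddle point between the two ends is the endo one, with formyl as the reference group on the alkene.

Now the question for this afternoon. We want to say how high that saddle point stands. What do we call its barrier? Which kind of energy do we mean, and from which point do we start counting?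

Before we write down any energy we agree on terms: here the level is ωB97M-V/def2-TZVP//B3LYP-D3(BJ)/def2-SVP in the gas phase, energies are told in electronic energy and a barrier is measured from the separated molecules, save where something else is named. Under that convention the saddle point carries a barrier that comes to 10.8 kcal/mol above the separated molecules, in electronic energy at ωB97M-V/def2-TZVP//B3LYP-D3(BJ)/def2-SVP in the gas phase.

We now walk through the kinds of energy, starting from this bare electronic value. With the zero-point term included, we write a barrier that comes to 12.3 kcal/mol above the separated molecules, in electronic energy with zero-point energy at ωB97M-V/def2-TZVP//B3LYP-D3(BJ)/def2-SVP in the gas phase. Enthalpy is the next entry on the board, and there we have a barrier that comes to 11.6 kcal/mol above the separated molecules, in enthalpy at ωB97M-V/def2-TZVP//B3LYP-D3(BJ)/def2-SVP in the gas phase. For the free energy, the board takes a barrier that comes to 26.0 kcal/mol above the separated molecules, in free energy (harmonic, 1 atm) at ωB97M-V/def2-TZVP//B3LYP-D3(BJ)/def2-SVP in the gas phase. The treatment of low modes after Grimme places the entropy of each vibration between that of a harmonic oscillator and that of a free rotor, nearer the rotor the softer the vibration, and it leaves zero-point energy and enthalpy harmonic. That treatment gives a barrier that comes to 26.2 kcal/mol above the separated molecules, in free energy (low modes after Grimme, 1 atm) at ωB97M-V/def2-TZVP//B3LYP-D3(BJ)/def2-SVP in the gas phase. The standard state is the final thing we vary. The harmonic treatment now stands at a barrier that comes to 24.1 kcal/mol above the separated molecules, in free energy (harmonic, 1 M) at ωB97M-V/def2-TZVP//B3LYP-D3(BJ)/def2-SVP in the gas phase. Its companion with the softened low modes is a barrier that comes to 24.3 kcal/mol above the separated molecules, in free energy (low modes after Grimme, 1 M) at ωB97M-V/def2-TZVP//B3LYP-D3(BJ)/def2-SVP in the gas phase.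

All of these count from the separated molecules. The two partners also form a complex at the reactant end of the path, and that minimum is a starting point of its own. How high does the same saddle point stand from there? The calculation has a barrier that comes to 16.2 kcal/mol above the complex of the two partners, in electronic energy at ωB97M-V/def2-TZVP//B3LYP-D3(BJ)/def2-SVP in the gas phase. Its free-energy counterpart is a barrier that comes to 18.3 kcal/mol above the complex of the two partners, in free energy (low modes after Grimme, 1 M) at ωB97M-V/def2-TZVP//B3LYP-D3(BJ)/def2-SVP in the gas phase.

Where does the step lead? It leads to the ring `CC(=O)[C@@H]1N(C)OC[C@@]1(C)C=O`. We write a -20.9 kcal/mol reaction energy between the minima at the two ends of the path, in electronic energy at ωB97M-V/def2-TZVP//B3LYP-D3(BJ)/def2-SVP in the gas phase. The board also takes a -11.8 kcal/mol reaction energy between the minima at the two ends of the path, in electronic energy at B3LYP-D3(BJ)/def2-SVP in the gas phase.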